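Bonds to make and break in `Brc1ccc(C(c2ccc(Br)cc2)[S@H+:9][SiH2-:6])cc1>>Brc1ccc(C(c2ccc(Br)cc2)[S:9][SiH3:6])cc1`: Si6-H9 has to form, and S9-H9 has to break. The step drawn here, read from left to right, is a shift of a hydrogen from sulfur to silicon in the Lewis adduct of a silylene with a single thiol molecule, the second half of the insertion into the S-H bond, computed in the gas phase. Start with the left side, `[SiH2-:6][SH+:9]C(c1ccc(Br)cc1)c1ccc(Br)cc1`. S9 has three neighbours there: H9, Si6 and the carbon that carries the two aryl rings. It bears the formal plus charge. Si6 also has three neighbours: S9 and two hydrogens with no label. It bears the formal minus charge. Those opposite charges sit on directly bonded atoms, and the molecule as a whole is neutral. The carbon on S9 has one hydrogen of its own plus two benzene rings, and each ring has a bromine on the carbon opposite the point of attachment. Now the right side, `[SiH3:6][S:9]C(c1ccc(Br)cc1)c1ccc(Br)cc1`. Si6 has four neighbours here: S9, the former H9 and the two unnamed hydrogens. S9 has two neighbours, Si6 and the carbon with the two rings. Neither atom has a formal charge, and the drawing on this side shows no charge anywhere. Note for later: the two sides are isomers, with the same atoms in each. H9 is the one atom that changes partner. It passes from S9 to Si6, two atoms that are directly bonded to each other. The structures are the gas-phase ones throughout, and a solvent model is laid on them in single-point calculations; barriers are heights above the reactant at its lowest located minimum; one level serves throughout, B3LYP-D3(BJ)/def2-SVP, and the energies are electronic. The barrier of this step is 14.7 kcal/mol in the gas phase, 16.9 kcal/mol in a conductor-like polarizable continuum model of toluene, a shift of +2.2 kcal/mol with the change of medium. Among the steps counted for the class, 141 in all, the same change of medium shifts the barrier by +2.0 kcal/mol in the median, and by +1.5 kcal/mol to +2.4 kcal/mol in eight of ten; this step, itself counted, lies within that span. Should a further step of the class come up, its barrier in the gas phase plus 2.0 kcal/mol stands for the one in the conductor-like model of toluene, the margin being 0.5 kcal/mol, the farthest that the span runs from its median; the margin tells how well the one medium's barrier can stand in for the other's, nothing on the continuum model's accuracy. Taking this step as the case, 14.7 kcal/mol plus 2.0 kcal/mol is 16.7 kcal/mol, and the calculation in the conductor-like model of toluene has 16.9 kcal/mol, so that 0.2 kcal/mol lies between the two, inside the margin; without the 2.0 kcal/mol of the rule the gap is 2.2 kcal/mol.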